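Question: for the step `FC(F)(F)[C:7]#[N+:9][O-:8].COC(=O)[C:6](CO)=[CH2:5]>>COC(=O)[C@@:6]1(CO)[C:7](C(F)(F)F)=[N:9][O:8][CH2:5]1`, which bonds change, and how far does its barrier differ from one setting of the calculation to the next?

Answer: two bonds have to be made, C7-C6 and O8-C5. Two multiple bonds change as drawn: C7-N9 drops to a double bond, and C6-C5 drops to a single bond. No bond breaks as drawn, and O8-N9 is drawn as a single bond on both sides.

The reactant `[O-:8][N+:9]#[C:7]C(F)(F)F` is a nitrile oxide. C7 carries the trifluoromethyl group and a triple bond to N9; N9 bears the formal positive charge, and O8, bonded to N9, bears the formal negative charge. The other reactant, `[CH2:5]=[C:6](CO)C(=O)OC`, is an alkene. C5 is its methylene end, and C6 carries the ester group and the hydroxymethyl group. One reactant offers a chain of three atoms, C7, N9 and O8, and the other offers two atoms, C5 and C6, so a ring of five can close. The labels say which way round: C7 meets C6, the carbon with the two substituents, and O8 meets the methylene end C5.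

The product `COC(=O)[C@:6]1(CO)[CH2:5][O:8][N:9]=[C:7]1C(F)(F)F` has a five-membered ring that runs from C6 to C7, N9, O8, C5 and back to C6, and it bears no formal charges. C7 keeps its trifluoromethyl group and has a double bond to N9. C6 ends with four different groups, the ester group, the hydroxymethyl group, C7 and C5, and is drawn as a stereocentre. The ester, hydroxymethyl and trifluoromethyl groups are unchanged in their own bonds. At the saddle point the reacting atoms form a ring of five atoms, and the ester carbonyl group is s-trans to the reacting C6-C5 double bond.

Energies are electronic, at B3LYP-D3(BJ)/def2-SVP; the barrier is counted from the complex of the two partners; each number in a solvent rests on single points at the gas-phase geometries and is set against the gas phase; 0.5 kcal/mol or less counts as about the same.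

Passing this saddle point takes, in the calculation, a barrier of 13.8 kcal/mol in the gas phase.

That saddle point joins C7 to C6 and O8 to C5 in the same step.

The conductor-like model raises the barrier by 0.4 kcal/mol in acetonitrile and raises it by 0.2 kcal/mol in toluene: both count as about the same as in the gas phase.

SMD raises the barrier by 0.5 kcal/mol in acetonitrile and raises it by 0.8 kcal/mol in toluene: the first counts as about the same as in the gas phase.

For toluene SMD leaves the barrier 0.6 kcal/mol above the conductor-like model's, the larger of the two gaps between the models.

By charge is meant the IAO charge.

The labelled atoms are C5 and C6 of the alkene and C7, N9 and O8 of the nitrile oxide; at them C7-C6 and O8-C5 form, C7-N9 drops to a double bond and C6-C5 drops to a single bond.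

At the transition state the labelled atoms bear 0.20 e less charge, signs aside, than at the reactant end of the path.

Of every 100 steps computed alike whose labelled atoms bear over 0.10 e less charge, signs aside, at the transition state, acetonitrile in the conductor-like model lowers the barrier in 30, leaves it about the same in 35 and raises it in 35: this step is one of the 35 with about the same barrier; in SMD acetonitrile leaves this step's barrier about the same.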